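`CC(C)[N-:9]/[N+:6](C)=[N:1]/C.Cl[C:7]#[CH:4]>>CC(C)[N:9]1[N:6](C)[N:1](C)[C:7](Cl)=[CH:4]1`

`C/[N:1]=[N+:6](\C)[N-:9]c1c(F)c(F)c(F)c(F)c1F.Cl[C:7]#[CH:4]>>C[N:1]1[N:6](C)[N:9](c2c(F)c(F)c(F)c(F)c2F)[CH:4]=[C:7]1Cl`

The two reactions drawn here belong to one class: read from left to right, each is a 1,3-dipolar cycloaddition of an azimine to an alkyne.

One change separates the two drawings, and it is the group on N9. The isopropyl member has a three-carbon alkyl group there, bound through its middle carbon. The pentafluorophenyl member has a benzene ring there, bound through one ring carbon, with fluorine on each of the other five ring carbons. All other atoms are the same in both.

Each azimine is a chain of three nitrogens. N1 carries a methyl group and is double-bonded to N6. N6 carries the second methyl group and the formal positive charge. N9 carries the formal negative charge. The partner in both members is chloroacetylene: C7 bears the chlorine, C4 bears the hydrogen, and C7-C4 is a triple bond.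

In both members two bonds form, N1-C7 and N9-C4, joining the two ends of the nitrogen chain to the two alkyne carbons. N1-N6 drops to a single bond and C7-C4 drops to a double bond. No bond breaks as drawn.

The changed group sits directly on a reacting atom: N9 is one end of the new bond N9-C4.

Each product is a neutral ring of five atoms, N9, N6, N1, C7 and C4, with every substituent still on its original atom.

The barriers are told at B3LYP-D3(BJ)/def2-SVP, in the gas phase, all of them; both members' barriers are counted from the separated molecules; a gap is called only where it is larger than 1.0 kcal/mol; both kinds of energy rest on the geometries computed at B3LYP-D3(BJ)/def2-SVP, and the harmonic frequencies are computed there too; zero-point-corrected means that the zero-point energy of the harmonic vibrations is added to the electronic energy.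

In electronic energy, the isopropyl member has a barrier of 10.8 kcal/mol and the pentafluorophenyl member one of 9.4 kcal/mol: the two lie 1.4 kcal/mol apart, and the pentafluorophenyl member has the lower barrier.

The barriers in the zero-point-corrected energy are 11.7 kcal/mol for the isopropyl member and 10.2 kcal/mol for the pentafluorophenyl member: the two lie 1.5 kcal/mol apart, and the pentafluorophenyl member has the lower barrier.

From electronic energy to the zero-point-corrected energy the isopropyl member's barrier moves by +0.9 kcal/mol and the pentafluorophenyl member's by +0.8 kcal/mol; with its sign, as the pentafluorophenyl member's barrier less the isopropyl member's, the gap reads -1.4 kcal/mol and then -1.5 kcal/mol: a move of 0.1 kcal/mol.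

For the 532 pairs counted in this class, which 359 reactions make up, barriers move by 0.9 kcal/mol in the median, gaps by 0.2 kcal/mol, each taken without its sign; in eight of ten pairs the gap moves by 0.3 kcal/mol at most; of the 355 pairs whose gap is called in electronic energy, the order is kept in the zero-point-corrected energy by 342, turned round by none and too close to call for 13; this pair is one of those counted.

Where a further pair of the class comes in, the estimate of the gap in the zero-point-corrected energy is the gap in electronic energy, to within 0.3 kcal/mol in eight cases of ten; against a gap's 0.2 kcal/mol, a barrier's own median move is 0.9 kcal/mol: twice as much or more; these numbers are on the change of the kind of energy alone, not on how true the harmonic treatment is.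

The gap of this pair moves by 0.1 kcal/mol, which lies within the 0.3 kcal/mol of eight in ten; the pair's order holds: the pentafluorophenyl member has the lower barrier in electronic energy and in the zero-point-corrected energy.

How often such an estimate holds was counted on some computed cases of the class; for further cases it may hold less often.

With the geometries unchanged, a better level, ωB97M-V/def2-TZVP, gives electronic barriers of 15.0 kcal/mol for the isopropyl member and 16.0 kcal/mol for the pentafluorophenyl member. By those values the two barriers are too close to rank. With zero-point energy, by the same corrections as above, they become 15.9 kcal/mol for the isopropyl member and 16.8 kcal/mol for the pentafluorophenyl member, so there the two barriers are too close to rank.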